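A: In `CC(C)O/[C:2]([CH:4]=[CH2:9])=[CH:8]/[CH:5]=[C:3]=O>>CC(C)O[C:2]1=[CH:4][CH2:9][C:3](=O)[CH:5]=[CH:8]1`, an isopropoxy group sits on C2, and C2 is bonded to C4 and C8. C3 is the ketene carbon, bearing its oxygen and bonded to C5. C9 is a bare methylene end.

B: Does the isopropoxy group end up in the ring?

A: Its oxygen stays on C2 on both sides, outside the ring. The product as drawn holds a six-membered ring, and C3 keeps its oxygen as a ketone.

B: Does a hydrogen move?

A: Count them. C9 is a methylene on both sides, and C4, C5 and C8 each keep one hydrogen. C3-C9 is the one new bond. C4-C9, C3-C5 and C8-C2 each drop to a single bond, while C5-C8 and C2-C4 each rise to a double bond.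

The step drawn here, read from left to right, is a six-electron ring closure of a dienylketene to a cyclohexa-2,4-dienone.

B: Where do the structures come from?

A: The saddle point and the minima on both sides were optimised at B3LYP-D3(BJ)/def2-SVP in the gas phase. Every other level here is a single point on those geometries.

B: Then three questions are open. How high is the barrier to closing C3-C9 at that level? What do the other levels give for this same saddle point? How far does each one stand from the geometry's own level?

A: First the convention: barriers are counted from the reactant at its lowest located minimum; unless something else is named they are given in electronic energy, in the gas phase, at B3LYP-D3(BJ)/def2-SVP. For this ring closure the calculation gives a barrier in electronic energy above the reactant at its lowest located minimum at B3LYP-D3(BJ)/def2-SVP in the gas phase that comes to 13.1 kcal/mol.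

B: Now the single points, one at a time.

A: The first yields a barrier in electronic energy above the reactant at its lowest located minimum at B3LYP/6-31G(d)//B3LYP-D3(BJ)/def2-SVP in the gas phase that comes to 13.9 kcal/mol. Next comes a barrier in electronic energy above the reactant at its lowest located minimum at B3LYP/def2-SVP//B3LYP-D3(BJ)/def2-SVP in the gas phase that comes to 14.9 kcal/mol. The series closes with a barrier in electronic energy above the reactant at its lowest located minimum at ωB97X-D/6-311+G(d,p)//B3LYP-D3(BJ)/def2-SVP in the gas phase that comes to 16.2 kcal/mol.

B: What separates the open-chain ketene from the ring at each of these levels?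

A: The step comes out with a reaction energy in electronic energy between the separate, relaxed molecules of the two sides at B3LYP-D3(BJ)/def2-SVP in the gas phase that comes to -27.0 kcal/mol. The same two minima give a reaction energy in electronic energy between the separate, relaxed molecules of the two sides at B3LYP/6-31G(d)//B3LYP-D3(BJ)/def2-SVP in the gas phase that comes to -27.6 kcal/mol. The next single point brings a reaction energy in electronic energy between the separate, relaxed molecules of the two sides at B3LYP/def2-SVP//B3LYP-D3(BJ)/def2-SVP in the gas phase that comes to -25.7 kcal/mol. The series closes with a reaction energy in electronic energy between the separate, relaxed molecules of the two sides at ωB97X-D/6-311+G(d,p)//B3LYP-D3(BJ)/def2-SVP in the gas phase that comes to -29.2 kcal/mol.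

B: Back to the saddle point. Level by level, what is the shift in the barrier against the geometry's own level?

A: Taking them in the same order, going from B3LYP-D3(BJ)/def2-SVP to B3LYP/6-31G(d)//B3LYP-D3(BJ)/def2-SVP, in electronic energy in the gas phase, moves the barrier, counted from the reactant at its lowest located minimum, by 0.7 kcal/mol, which counts as about the same. Then, going from B3LYP-D3(BJ)/def2-SVP to B3LYP/def2-SVP//B3LYP-D3(BJ)/def2-SVP, in electronic energy in the gas phase, raises the barrier, counted from the reactant at its lowest located minimum, by 1.7 kcal/mol. And finally, going from B3LYP-D3(BJ)/def2-SVP to ωB97X-D/6-311+G(d,p)//B3LYP-D3(BJ)/def2-SVP, in electronic energy in the gas phase, raises the barrier, counted from the reactant at its lowest located minimum, by 3.0 kcal/mol.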